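`C[Se][C@@H:1]1[O:3][O:7][O:2][CH2:8]1`

Reading the drawing from the substituents, a methylselanyl group and one hydrogen sit on C1, and the neighbouring ring carbon C8 is a plain methylene: `C[Se][C@@H:1]1[O:3][O:7][O:2][CH2:8]1>>[O:2]=[CH2:8].C[Se]/[CH:1]=[O+:3]\[O-:7]`. As drawn, from left to right, this step is a cycloreversion of a primary ozonide to a carbonyl oxide and a carbonyl compound. The reactant is a five-membered ring of C1, O3, O7, O2 and C8, with three oxygens in a row between the two carbons. Two bonds break: C1-C8 and O7-O2. One product is formaldehyde, made of O2 and C8, where O2-C8 rises to a double bond. The other product is the carbonyl oxide with the selenium group on C1, where C1-O3 rises to a double bond. O3 carries the formal positive charge and O7, now the end atom, carries the formal negative charge. C1 is a drawn stereocentre in the ring and a doubly bonded carbon in that product. Barriers are heights above the reactant at its lowest located minimum; nothing was optimised in a solvent model: the gas-phase geometries are kept, and the energy in such a model is computed on them as they are; all barriers rest on electronic energies from B3LYP-D3(BJ)/def2-SVP. The barrier of this step is 19.2 kcal/mol in the gas phase, 17.3 kcal/mol in a conductor-like polarizable continuum model of toluene: the change of medium shifts the barrier by -1.9 kcal/mol. Across the 32 steps counted in this class, this change of medium moves the barrier by -1.6 kcal/mol in the median; -1.8 kcal/mol to -1.2 kcal/mol covers eight of ten steps; this step, itself counted, lies below that span. Should a further step of the class come up, the estimate of the barrier in the conductor-like model of toluene is the value in the gas phase less 1.6 kcal/mol; that estimate has a margin of 0.4 kcal/mol, the farthest that the span runs from its median; the margin tells how well the one medium's barrier can stand in for the other's, nothing on the continuum model's accuracy. On the present step 19.2 kcal/mol less 1.6 kcal/mol comes out at 17.6 kcal/mol; in the conductor-like model of toluene the calculation finds 17.3 kcal/mol; the two lie 0.3 kcal/mol apart, inside the margin; the barrier in the gas phase, left as it is, lies 1.9 kcal/mol from the value computed in the conductor-like model of toluene; the margin goes by the span's longer side, so a step past the end that lies nearer the median may still be inside it.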